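Let us start with what is on the board: `c1ccc([C:8](/[CH:4]=[CH:9]/COC[CH:2]=[CH2:6])=[CH2:3])nc1>>c1ccc([C:8]2=[CH:4][C@@H:9]3COC[C@@H:2]3[CH2:6][CH2:3]2)nc1`. A pyridine ring sits on C8, the carbon between C3 and C4. C3 and C6 are both methylene ends. C9 carries an arm that runs through an ether oxygen to C2. Two bonds form, C9-C2 and C3-C6. C9-C4, C8-C3 and C2-C6 each drop to a single bond, and C4-C8 rises to a double bond. The product as drawn holds a six-membered carbocycle fused to a five-membered ring with the oxygen in it.

As drawn, from left to right, this step is an intramolecular Diels-Alder reaction.

How high should the climb be? The forecaster reasoned that the pyridine ring should have a mild effect on the barrier, because it sits on a carbon that forms no bond. It reasoned that the alkene at the end of the arm is unactivated, so no strong push-pull pairing should help. The forecaster judged that the short ether tether would bring the two ends together, but that it would also impose some twist, since a five-membered ring closes along with the six-membered one. The forecaster expected a fairly ordinary barrier. The release of energy should be large, since two pi bonds would become two sigma bonds and two rings would form. The forecaster thought the fused product would pay only a modest price and would keep the pyridine ring conjugated with the remaining double bond.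

Now we agree on terms: the level is ωB97M-V/def2-TZVP//B3LYP-D3(BJ)/def2-SVP in the gas phase and the energies are given in electronic energy, unless something else is named; a barrier is counted from the reactant at its lowest located minimum. Our saddle point is the cis one. The calculation finds a barrier of 21.4 kcal/mol in electronic energy above the reactant at its lowest located minimum at ωB97M-V/def2-TZVP//B3LYP-D3(BJ)/def2-SVP in the gas phase. The blind forecast of 25.0 kcal/mol for the barrier in electronic energy above the reactant at its lowest located minimum at ωB97M-V/def2-TZVP//B3LYP-D3(BJ)/def2-SVP in the gas phase was 3.6 kcal/mol too high.

Let us hold the geometries still and change the method. With the saddle point and the minima on both sides kept as optimised at B3LYP-D3(BJ)/def2-SVP, the barrier in electronic energy above the reactant at its lowest located minimum in the gas phase comes to 16.0 kcal/mol at B3LYP-D3(BJ)/def2-SVP, 20.9 kcal/mol at B3LYP/6-31G(d), 13.9 kcal/mol at PBE0-D3(BJ)/def2-SVP and 21.4 kcal/mol at ωB97M-V/def2-TZVP. Set against B3LYP-D3(BJ)/def2-SVP, B3LYP/6-31G(d)//B3LYP-D3(BJ)/def2-SVP raises the barrier, counted from the reactant at its lowest located minimum, by 4.9 kcal/mol, both in electronic energy in the gas phase. Next to it, set against B3LYP-D3(BJ)/def2-SVP, PBE0-D3(BJ)/def2-SVP//B3LYP-D3(BJ)/def2-SVP lowers the barrier, counted from the reactant at its lowest located minimum, by 2.1 kcal/mol, both in electronic energy in the gas phase.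

Last, we surround the molecule with a continuum. Going from the gas phase to a conductor-like polarizable continuum model of acetonitrile at B3LYP-D3(BJ)/def2-SVP, in electronic energy, moves the barrier, counted from the reactant at its lowest located minimum, by 0.5 kcal/mol, which counts as about the same. Likewise, going from the gas phase to the SMD (solvation model based on density) continuum model of acetonitrile at B3LYP-D3(BJ)/def2-SVP, in electronic energy, moves the barrier, counted from the reactant at its lowest located minimum, by 0.1 kcal/mol, which counts as about the same. For the other medium, going from the gas phase to a conductor-like polarizable continuum model of toluene at B3LYP-D3(BJ)/def2-SVP, in electronic energy, moves the barrier, counted from the reactant at its lowest located minimum, by 0.3 kcal/mol, which counts as about the same. Alongside it, going from the gas phase to the SMD (solvation model based on density) continuum model of toluene at B3LYP-D3(BJ)/def2-SVP, in electronic energy, moves the barrier, counted from the reactant at its lowest located minimum, by 0.2 kcal/mol, which counts as about the same.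

Where does the step lead? The path ends with a reaction energy of -44.3 kcal/mol in electronic energy between the minima at the two ends of the path at ωB97M-V/def2-TZVP//B3LYP-D3(BJ)/def2-SVP in the gas phase. The same two ends carry a reaction energy of -42.1 kcal/mol in electronic energy between the minima at the two ends of the path at B3LYP-D3(BJ)/def2-SVP in the gas phase. We also write down a reaction energy of -43.5 kcal/mol in electronic energy between the separate, relaxed molecules of the two sides at ωB97M-V/def2-TZVP//B3LYP-D3(BJ)/def2-SVP in the gas phase. The blind forecast of -38.0 kcal/mol for the reaction energy in electronic energy between the separate, relaxed molecules of the two sides at ωB97M-V/def2-TZVP//B3LYP-D3(BJ)/def2-SVP in the gas phase was 5.5 kcal/mol too high.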